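What could the forecaster see, and what stayed hidden? It saw the two structures, `C[C:8]([O:5][C@@H:3](c1ccco1)[CH:7]=[CH2:4])=[CH2:9]` and `C[C:8](=[O:5])[CH2:9][CH2:4]/[CH:7]=[CH:3]\c1ccco1`, the list of bonds that change, and the chair ring of six reacting atoms. It saw no energy, no distance and no bond order. As drawn, C3 carries the furyl group and is joined to O5, and C8 carries a methyl group. C9-C4 forms and O5-C3 breaks. C8-O5 rises to a double bond and C3-C7 rises to a double bond. C9-C8 drops to a single bond and C7-C4 drops to a single bond. The ether oxygen ends as the oxygen of a methyl ketone, and the alkene that remains stands next to the furan ring.

How did the reasoning go from there? The forecaster reasoned that the furyl group on C3 would steady the carbon that gives up its bond to oxygen. It expected the breaking bond to be stretched well beyond its starting length, and it expected the new carbon-carbon contact to be long and little developed. The forecaster thought that the methyl group on C8 would help the developing carbonyl group and speed the step mildly. Both substituents, along with the conjugation won in the product, should bring the barrier below that of an unsubstituted allyl vinyl ether. On the position of the saddle point the forecaster argued that advanced breaking, delayed making and a strong release of energy would balance out, so that the transition state should lie midway.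

What has to be known before anything else? The distances in the six-membered chair. For the new contact the optimised structure has C9-C4 at 2.55 Å at the transition state, against C9-C4 at 1.55 Å at the product end of the path. The blind forecast of 2.30 Å for C9-C4 at the transition state came out 0.25 Å too short. And the bond to oxygen? The path starts with O5-C3 at 1.44 Å at the reactant end of the path, and the saddle point shows O5-C3 at 1.96 Å at the transition state. On this second distance, the forecast of 2.02 Å for O5-C3 came out 0.06 Å too long, which counts as a hit.

Distances alone do not tell how much bonding is left, and that question needs a definition: the bond orders are of Wiberg's kind, in the IAO basis and the charges are IAO charges, at B3LYP-D3(BJ)/def2-SVP. On that footing the saddle point carries a C9-C4 bond order of 0.22 at the transition state and an O5-C3 bond order of 0.39. What do these mean as shares of the whole change? C9-C4 has covered 23% of the way to its product bond order, and O5-C3 has covered 57% of the way to its product bond order. As for the sequence, along the path C9-C4 lags behind O5-C3, and the path runs in one stage. The four bonds that only change their order can be asked the same thing. The oxygen side has a C8-O5 bond order of 1.33 at the transition state and a C9-C8 bond order of 1.54. The allyl side has a C3-C7 bond order of 1.27 and a C7-C4 bond order of 1.65. Does charge pile up where O5-C3 opens? The calculation finds O5 with a charge of -0.38 e at the reactant end of the path and O5 with a charge of -0.45 e at the transition state. Its partner is C3 with a charge of 0.08 e at the reactant end of the path and then C3 with a charge of -0.01 e at the transition state.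

Where along the way, then, does the saddle point stand? In the averaged count, the two forming and breaking bonds have made 40% of their change in bond order on average. The blind forecast that the transition state would be central does not hold: this is an early transition state.

The heights remain, and they need a convention: energies are given in free energy (harmonic, 1 M) at ωB97M-V/def2-TZVP//B3LYP-D3(BJ)/def2-SVP in the gas phase, unless something else is named, and a barrier is counted from the reactant at its lowest located minimum. Across the whole step the computed structures yield a reaction energy in free energy (harmonic, 1 M) between the separate, relaxed molecules of the two sides at ωB97M-V/def2-TZVP//B3LYP-D3(BJ)/def2-SVP in the gas phase that comes to -24.2 kcal/mol. How high is the climb to the chair? It comes out as a 30.4 kcal/mol barrier in free energy (harmonic, 1 M) above the reactant at its lowest located minimum at ωB97M-V/def2-TZVP//B3LYP-D3(BJ)/def2-SVP in the gas phase. Set against that height, the blind forecast of 27.0 kcal/mol for the barrier in free energy (harmonic, 1 M) above the reactant at its lowest located minimum at ωB97M-V/def2-TZVP//B3LYP-D3(BJ)/def2-SVP in the gas phase came out 3.4 kcal/mol too low.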